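On seeing the structures, the forecaster thought of a chain of four atoms closing on itself. The open compound `C[C:6](=[CH:9]/O)/[N:3]=[CH:5]/N` carries the sequence C9, C6, N3, C5, with a hydroxyl group on C9, a methyl group on C6 and an amino group on C5. In the product `C[C:6]1=[N:3][CH:5](N)[CH:9]1O` the two ends of that sequence are joined, so a ring of four atoms results. C9-C5 forms. As drawn, C6-C9 drops to a single bond, C6-N3 rises to a double bond, and C5-N3 drops to a single bond.

What would such a closure cost? The forecaster reasoned that making a four-membered ring from an open conjugated chain should be costly, since conjugation would be given up and two trigonal carbons would have to become tetrahedral. It reasoned further that the hydroxyl group on one end and the amino group on the other should ease the closure somewhat. The methyl group was thought to be a spectator. Where on the path would the saddle point lie? The forecaster expected the ring to lie above the open chain in energy, and it concluded that the transition state should therefore look like the product. The forecaster pictured the two end carbons already close to each other there.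

What has to be known first is the geometry at the saddle point. The calculation gives a C9-C5 distance of 2.11 Å at the transition state, and the finished ring shows a C9-C5 distance of 1.58 Å at the product end of the path. The reacting atoms form a ring of four atoms at the saddle point, which has a single imaginary frequency of 574i cm-1. On the course of the path, the path has a single stage.

How far has the bonding changed at that point? A convention is needed here: charges are IAO charges and bond orders are Wiberg bond orders in the IAO basis. The calculation finds a C9-C5 bond order of 0.49 at the transition state, and C9-C5 has covered 51% of the way to its product bond order. Along the old chain it gives a C6-C9 bond order of 1.23, a C6-N3 bond order of 1.55 and a C5-N3 bond order of 1.23.

Does charge build up on the two ends? For C9 the calculation gives a charge of 0.01 e on C9 at the reactant end of the path and a charge of -0.05 e on C9 at the transition state. For C5 it gives a charge of 0.14 e on C5 at the reactant end of the path and a charge of 0.10 e on C5 at the transition state.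

Now the energies, and again a convention comes before the number: energies are given in electronic energy at B3LYP-D3(BJ)/def2-SVP in the gas phase, unless something else is named, and a barrier is counted from the minimum at the reactant end of the path. The climb comes out of the calculation as a 44.9 kcal/mol barrier in electronic energy above the minimum at the reactant end of the path at B3LYP-D3(BJ)/def2-SVP in the gas phase. Across the whole step the calculation gives a reaction energy of 15.6 kcal/mol in electronic energy between the minima at the two ends of the path at B3LYP-D3(BJ)/def2-SVP in the gas phase.

What became of each guess? On the height: the blind forecast of 40.0 kcal/mol for the barrier in electronic energy above the minimum at the reactant end of the path at B3LYP-D3(BJ)/def2-SVP in the gas phase came out 4.9 kcal/mol too low. On the length of the new bond: the blind forecast of 2.15 Å for C9-C5 at the transition state came out 0.04 Å too long, which counts as a hit. On the place of the saddle point along the path: the blind forecast that the transition state would be late does not hold: this is a central transition state.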